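`[CH:9]#[N+:1][S-:6].FC(F)(F)/[N:3]=[CH:4]/c1ccccc1`

What happens to this reaction when the hydrogen on C9 is swapped for a methyl group?

Let us sharpen your question: at the transition state, which of the two new bonds shows a difference between the two groups? We start from the structures and take them slowly. The hydrogen member is drawn as `[CH:9]#[N+:1][S-:6].FC(F)(F)/[N:3]=[CH:4]/c1ccccc1>>FC(F)(F)[N:3]1[CH:9]=[N:1][S:6][C@H:4]1c1ccccc1`, and the methyl member as `C[C:9]#[N+:1][S-:6].FC(F)(F)/[N:3]=[CH:4]/c1ccccc1>>C[C:9]1=[N:1][S:6][C@@H:4](c2ccccc2)[N:3]1C(F)(F)F`. The partner with the trifluoromethyl group on N3 and the phenyl ring on C4 is the same in both reactions. In the other molecule, C9 is joined to N1, and N1 is joined to S6.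

Now compare the two sides of the arrow. Two bonds form, C9-N3 and S6-C4. Walk around the drawn product and you pass N3, C9, N1, S6 and C4, then return to N3, which gives a five-membered ring. N3-C4 is drawn double on the left and single on the right, while C9-N1 is drawn triple on the left and double on the right. The group that varies sits directly on C9, an atom that gains a bond.

Two questions are open. How high is the barrier for each member? And how far has each new bond come at each transition state?

Take the barrier now. What follows is electronic energy at ωB97M-V/def2-TZVP on geometries from B3LYP-D3(BJ)/def2-SVP in the gas phase wherever nothing else is named, with each barrier counted from the separated molecules. In the calculation, from the hydrogen member to the methyl member the barrier in electronic energy above the separated molecules at ωB97M-V/def2-TZVP//B3LYP-D3(BJ)/def2-SVP in the gas phase goes down by 1.5 kcal/mol, from 5.1 kcal/mol to 3.6 kcal/mol.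

Next we look inside the two transition states. By bond order is meant the Wiberg bond order in the IAO basis, at B3LYP-D3(BJ)/def2-SVP. The new bond on the carbon that carries the varied group is C9-N3, and it is the one to examine now. In the hydrogen member it can be set beside the other new bond: at the transition state of the hydrogen member, C9-N3 and S6-C4 are about equally far along. Across the pair, the two members are about the same in the mean share of their change in bond order that the two forming bonds have made, the share of its change in bond order that C9-N3 has made and the synchronicity, all at the transition state.

Now turn to the other new bond, S6-C4, whose two atoms carry neither the hydrogen nor the methyl group. For this bond, the share of its change in bond order that S6-C4 has made at the transition state of the hydrogen member, 26%, is smaller than that at the transition state of the methyl member, 34%.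

Where on the path do these saddle points stand? The calculation places them plainly: the transition state is early in both members.

Where does the step end, once the ring is closed? For the two products, the reaction energy in electronic energy between the separate, relaxed molecules of the two sides at ωB97M-V/def2-TZVP//B3LYP-D3(BJ)/def2-SVP in the gas phase for the methyl member, -41.2 kcal/mol, is higher than that for the hydrogen member, -44.3 kcal/mol.

One more view of the pair comes from the method used for the geometries: the barrier in electronic energy above the separated molecules at B3LYP-D3(BJ)/def2-SVP in the gas phase for the hydrogen member, 0.4 kcal/mol, is higher than that for the methyl member, -1.1 kcal/mol.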